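`c1c[cH:9][c:1](C2OCCO2)[cH:11][c:6]1[O:2][CH2:4][CH:3]=[CH2:7]`

A: Start at the ether oxygen. O2 sits on the ring carbon C6 and carries the allyl chain, with C4 as the methylene next to it, then C3, then the terminal C7.

B: And the ring carbons beside C6?

A: C11 is one of them. It carries a hydrogen, and its other neighbour is C1. C1 bears the cyclic acetal, so that group sits right next to the carbon that C7 has to reach.

B: Write the step down.

A: As drawn, it is `c1c[cH:9][c:1](C2OCCO2)[cH:11][c:6]1[O:2][CH2:4][CH:3]=[CH2:7]>>C1=C[CH:9]=[C:1](C2OCCO2)[C@H:11]([CH2:7][CH:3]=[CH2:4])[C:6]1=[O:2]`.

B: The step drawn here, read from left to right, is a Claisen-type [3,3]-sigmatropic rearrangement of an allyl vinyl or allyl aryl ether, sulfide or amine.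

A: Reading the two sides, C11-C7 forms and O2-C4 breaks. C6-O2 rises to a double bond, C4-C3 rises to a double bond, and C3-C7 drops to a single bond. C11 ends up carrying both its hydrogen and the allyl chain.

B: Which shape does this path take at its saddle?

A: A boat, with six atoms in the ring.

B: What would one expect from the structures alone?

A: The forecaster reasoned that giving up the benzene ring would be the main cost of the barrier. The forecaster expected the boat shape to add to that cost.

B: And the two bonds?

A: The forecaster reasoned that O2-C4 would stretch ahead of C11-C7 because it should be the weaker bond. The forecaster concluded that one concerted event would pass through a single early saddle.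

B: Now the calculation. On what terms?

A: Throughout, the level is B3LYP-D3(BJ)/def2-SVP in the gas phase, the energies are given in electronic energy and a barrier is counted from the minimum at the reactant end of the path, unless something else is named. For the bonds, charges are IAO charges and bond orders are Wiberg bond orders in the IAO basis.

B: What do C11-C7 and O2-C4 look like on the way to the saddle?

A: At 49% of the stretch of the path in which the bonds change, the electronic energy at B3LYP-D3(BJ)/def2-SVP in the gas phase is 36.3 kcal/mol above the minimum at the reactant end of the path, with C11-C7 at 2.33 Å (bond order 0.28), O2-C4 at 2.13 Å (0.32).

B: Do the two bonds change together, or one after the other?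

A: The blind forecast that O2-C4 would change before C11-C7 along the path holds: along the path O2-C4 changes before C11-C7. In figures, O2-C4 is half changed at 37% of the stretch of the path in which the bonds change, while C11-C7 is half changed at 65% of that stretch.

B: Where does the transition state lie?

A: The transition state comes at 55% of that stretch. At the transition state, O2-C4 is further along than C11-C7. On the place of the saddle, the blind forecast that the transition state would be early does not hold: early or late is judged here by the bond orders: on average the two forming and breaking bonds have come 55% of their way at the transition state (early under 40%, late over 60%), which makes it central; the place on the way, in per cent of the stretch, is a second measure.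

B: One stage, or more?

A: The blind forecast that the path would run in one stage holds: the path runs in one stage.

B: How high is the saddle?

A: The calculation arrives at a barrier that comes to 44.0 kcal/mol in electronic energy above the minimum at the reactant end of the path at ωB97M-V/def2-TZVP//B3LYP-D3(BJ)/def2-SVP in the gas phase. The path itself has a barrier that comes to 36.5 kcal/mol in electronic energy above the minimum at the reactant end of the path at B3LYP-D3(BJ)/def2-SVP in the gas phase. The blind forecast of 34.0 kcal/mol for the barrier in electronic energy above the minimum at the reactant end of the path at B3LYP-D3(BJ)/def2-SVP in the gas phase was 2.5 kcal/mol too low.

B: What do C11-C7 and O2-C4 show past the saddle?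

A: At 96% of the stretch of the path in which the bonds change, the electronic energy at B3LYP-D3(BJ)/def2-SVP in the gas phase is 23.9 kcal/mol above the minimum at the reactant end of the path, with C11-C7 at 1.73 Å (bond order 0.83), O2-C4 at 2.52 Å (0.03). The point at 96% of that stretch is not the path's end: its energy stands 13.0 kcal/mol above the minimum at the product end of the path. The calculation has a reaction energy of 10.9 kcal/mol in electronic energy between the minima at the two ends of the path at B3LYP-D3(BJ)/def2-SVP in the gas phase.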